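Bonds to account for in `COC(=O)O[C:8]1=[C:5](C(F)(F)F)[CH2:3][S:4](=O)(=O)[CH2:9]1>>COC(=O)O[C:8]([C:5](C(F)(F)F)=[CH2:3])=[CH2:9].O=[S:4]=O`: C3-S4 and C9-S4 both break, and none forms as drawn. The ring as drawn has five atoms. S4 carries two oxygens and stands between the methylene carbons C3 and C9; the ring double bond joins C5, which bears the trifluoromethyl group, to C8, which bears the carbonate oxygen. C3-C5 rises to a double bond, C8-C9 rises to a double bond, and C5-C8 drops to a single bond, while S4 leaves with its two oxygens as sulfur dioxide.

As drawn, from left to right, this step is a cheletropic loss of sulfur dioxide from a 3-sulfolene to a diene.

Note to self: one saddle point, several honest numbers called the barrier. How high does this saddle point stand above the reactant? Which kind of energy am I quoting, and which level and medium? How far does the number move when I swap one of them?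

What follows is electronic energy at ωB97M-V/def2-TZVP on geometries from B3LYP-D3(BJ)/def2-SVP in the gas phase wherever nothing else is named, with each barrier counted from the reactant at its lowest located minimum. The starting entry for the loss of sulfur dioxide is a barrier of 36.3 kcal/mol in electronic energy above the reactant at its lowest located minimum at ωB97M-V/def2-TZVP//B3LYP-D3(BJ)/def2-SVP in the gas phase.

Now up the ladder of energy kinds, one correction at a time. Vibrations enter with the zero-point term, which gives a barrier of 34.2 kcal/mol in electronic energy with zero-point energy above the reactant at its lowest located minimum at ωB97M-V/def2-TZVP//B3LYP-D3(BJ)/def2-SVP in the gas phase. Thermal terms come next, and the calculation arrives at a barrier of 34.4 kcal/mol in enthalpy above the reactant at its lowest located minimum at ωB97M-V/def2-TZVP//B3LYP-D3(BJ)/def2-SVP in the gas phase. The free energy of activation is the Gibbs energy difference between the saddle point and the reactant, the quantity a rate estimate starts from. That quantity comes out as a barrier of 34.5 kcal/mol in free energy (harmonic, 1 atm) above the reactant at its lowest located minimum at ωB97M-V/def2-TZVP//B3LYP-D3(BJ)/def2-SVP in the gas phase. With the low modes treated after Grimme, the entry becomes a barrier of 34.2 kcal/mol in free energy (low modes after Grimme, 1 atm) above the reactant at its lowest located minimum at ωB97M-V/def2-TZVP//B3LYP-D3(BJ)/def2-SVP in the gas phase. The standard state is the last switch: the harmonic treatment gives a barrier of 34.5 kcal/mol in free energy (harmonic, 1 M) above the reactant at its lowest located minimum at ωB97M-V/def2-TZVP//B3LYP-D3(BJ)/def2-SVP in the gas phase. For the low-mode treatment the same switch leaves a barrier of 34.2 kcal/mol in free energy (low modes after Grimme, 1 M) above the reactant at its lowest located minimum at ωB97M-V/def2-TZVP//B3LYP-D3(BJ)/def2-SVP in the gas phase.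

For my notes, the same ladder also exists as shifts. Going from electronic energy to electronic energy with zero-point energy at B3LYP-D3(BJ)/def2-SVP in the gas phase lowers the barrier, counted from the reactant at its lowest located minimum, by 2.1 kcal/mol. Going from electronic energy to free energy (harmonic, 1 atm) at B3LYP-D3(BJ)/def2-SVP in the gas phase lowers the barrier, counted from the reactant at its lowest located minimum, by 1.8 kcal/mol.

What do other levels say about the same structures? With the saddle point and the minima on both sides kept as optimised at B3LYP-D3(BJ)/def2-SVP, the barrier in electronic energy above the reactant at its lowest located minimum in the gas phase comes to 21.4 kcal/mol at B3LYP-D3(BJ)/def2-SVP, 24.4 kcal/mol at B3LYP-D3(BJ)/6-31G(d), 34.0 kcal/mol at M06-2X/def2-TZVP and 36.3 kcal/mol at ωB97M-V/def2-TZVP. Written as single shifts, in electronic energy in the gas phase, the change from B3LYP-D3(BJ)/def2-SVP to B3LYP-D3(BJ)/6-31G(d)//B3LYP-D3(BJ)/def2-SVP raises the barrier, counted from the reactant at its lowest located minimum, by 3.0 kcal/mol. Likewise, in electronic energy in the gas phase, the change from B3LYP-D3(BJ)/def2-SVP to M06-2X/def2-TZVP//B3LYP-D3(BJ)/def2-SVP raises the barrier, counted from the reactant at its lowest located minimum, by 12.6 kcal/mol.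

Solvent goes in last, as shifts on the same structures. Take acetonitrile: going from the gas phase to a conductor-like polarizable continuum model of acetonitrile at B3LYP-D3(BJ)/def2-SVP, in electronic energy, moves the barrier, counted from the reactant at its lowest located minimum, by 0.5 kcal/mol, which counts as about the same, and going from the gas phase to the SMD (solvation model based on density) continuum model of acetonitrile at B3LYP-D3(BJ)/def2-SVP, in electronic energy, moves the barrier, counted from the reactant at its lowest located minimum, by 0.9 kcal/mol, which counts as about the same. Take toluene too: going from the gas phase to a conductor-like polarizable continuum model of toluene at B3LYP-D3(BJ)/def2-SVP, in electronic energy, moves the barrier, counted from the reactant at its lowest located minimum, by 0.4 kcal/mol, which counts as about the same, and going from the gas phase to the SMD (solvation model based on density) continuum model of toluene at B3LYP-D3(BJ)/def2-SVP, in electronic energy, moves the barrier, counted from the reactant at its lowest located minimum, by 0.7 kcal/mol, which counts as about the same.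

Where does the step lead? The path ends with a reaction energy of -2.1 kcal/mol in electronic energy between the minima at the two ends of the path at B3LYP-D3(BJ)/def2-SVP in the gas phase. The step closes on a reaction energy of 11.9 kcal/mol in electronic energy between the minima at the two ends of the path at ωB97M-V/def2-TZVP//B3LYP-D3(BJ)/def2-SVP in the gas phase.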